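Look at which groups sit on or next to the reacting atoms in this reaction: `O=[C:1]=[CH:3]F.CCO[CH:7]=[CH2:8]>>CCO[C@@H:7]1[C:1](=O)[C@@H:3](F)[CH2:8]1`. The step drawn here, read from left to right, is a [2+2] cycloaddition of a ketene with an alkene to a cyclobutanone. What do you have on the left? The ketene is `O=[C:1]=[CH:3]F`, a chain of oxygen, C1 and C3 joined by two double bonds in a row. C1 bears the oxygen and nothing else beyond C3. C3 bears a fluorine and a hydrogen, so the fluorine sits directly on a reacting carbon, and the oxygen of the ketene sits directly on the other one. The alkene partner is `CCO[CH:7]=[CH2:8]`, with its double bond between C7 and C8. C7 bears a hydrogen and the ethoxy group, which is joined to C7 through its oxygen. C8 is a methylene end, with two hydrogens and no other group.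

Which bonds change? Two new bonds join the two molecules. C3-C8 forms, linking the fluorine-bearing carbon to the methylene end. C1-C7 forms, linking the carbon that bears the ketene oxygen to the carbon that bears the ethoxy group. C3-C1 drops to a single bond, and C7-C8 drops to a single bond. How many molecules come out? One, and no atom is lost on the way: every atom of the two partners is still there on the right.

What is new in the product, `CCO[C@H:7]1[CH2:8][C@H:3](F)[C:1]1=O`? It has a ring of four carbon atoms. In that product C1 bears the carbonyl oxygen, C3 the fluorine and a hydrogen, C7 the ethoxy group and a hydrogen, and C8 two hydrogens. C3 and C7 are now stereocentres, each drawn with a defined configuration.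

Both barriers count from the separated molecules, at B3LYP-D3(BJ)/def2-SVP, with geometries and harmonic frequencies of that level, as ideal gases at 298.15 K and 1 atm each; in this class two molecules meet at the saddle point. Added here are the changes in zero-point energy and thermal enthalpy and the entropy term, which is minus the temperature times the change in entropy. This reaction's barrier: 10.8 kcal/mol in electronic energy, 24.4 kcal/mol in free energy; the correction is +13.6 kcal/mol. By itself the entropy term is +12.9 kcal/mol: two molecules that moved freely are one unit at the saddle point, and that motion is now vibration. 86 reactions counted for the class: a median correction of +14.1 kcal/mol, four in five between +12.9 kcal/mol and +14.9 kcal/mol; here it lies inside that range. What to try on a further reaction of the class: add 14.1 kcal/mol, allow a margin of 1.2 kcal/mol; at least four cases in five stayed inside that. For this reaction the sum is 24.9 kcal/mol, the computed barrier 24.4 kcal/mol: a gap of 0.5 kcal/mol, inside the margin.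

How often such an estimate holds was counted on some computed cases of the class; for further cases it may hold less often.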